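`C[S@:3]([CH2:8][C:7](c1ccco1)=[CH2:4])=[O:9]`

The ring of five reacting atoms at the saddle point, S3, O9, C4, C7 and C8, belongs to the reaction `C[S@:3]([CH2:8][C:7](c1ccco1)=[CH2:4])=[O:9]>>C[S:3][O:9][CH2:4][C:7](c1ccco1)=[CH2:8]`. As drawn, from left to right, this step is a [2,3]-sigmatropic rearrangement of an allylic sulfoxide or selenoxide (the Mislow-Evans type).

The reactant `[CH2:4]=[C:7]([CH2:8][S@@:3](C)=[O:9])c1ccco1` is a sulfoxide. Its sulfur, S3, carries a methyl group, the oxygen O9 on a double bond and the methylene carbon C8, and the structure is drawn with a defined configuration at S3. C8 links the sulfur to C7, a carbon that bears no hydrogen. C7 carries two further groups: a furan ring, attached through the ring carbon next to the furan oxygen, and the terminal methylene carbon C4, joined to C7 by a carbon-carbon double bond. The allyl unit thus runs C8, C7, C4, with the sulfur on the C8 end and an open methylene at the C4 end. O9 and C4 are the two atoms that become bonded: C4-O9 forms. C8-S3 breaks. In the same step C7-C8 rises to a double bond, C4-C7 drops to a single bond and S3-O9 drops to a single bond.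

What is new in the product `[CH2:8]=[C:7]([CH2:4][O:9][S:3]C)c1ccco1` is the chain of sulfur, oxygen and carbon through S3, O9 and C4. S3 now bears the methyl group and O9, and C8 has become the terminal methylene on C7, which keeps the furan ring. The product is drawn with no configuration at S3.

B3LYP-D3(BJ)/def2-SVP, gas phase, for energies, geometries and harmonic frequencies alike; in this class one molecule passes through the saddle point, and both barriers count from the reactant at its lowest located minimum. Vibrations keep half a quantum each even at absolute zero: the zero-point energy; its change on the way to the saddle point goes into the barrier. This reaction's barrier: 13.8 kcal/mol in electronic energy, 12.9 kcal/mol with zero-point energy; the correction is -0.9 kcal/mol. Four in five of 114 counted reactions of the class show a correction from -1.0 kcal/mol to -0.5 kcal/mol, median -0.7 kcal/mol. A margin of 0.3 kcal/mol around the electronic barrier less 0.7 kcal/mol took in at least four in five of these reactions: keep it for a further reaction. What the median correction gives here, 13.1 kcal/mol, misses the computed 12.9 kcal/mol by 0.2 kcal/mol: inside the margin. B3LYP-D3(BJ)/def2-SVP puts this step's electronic barrier too low: on the same geometries ωB97M-V/def2-TZVP gives 25.6 kcal/mol.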